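The question is which bonds change in the step below and what its reaction energy comes to.

The drawing `CC(=O)OC[C:6](=[CH2:9])[CH-:1][N+:4]#[C:7]C>>CC(=O)OC[C:6]1=[CH:1][N:4]=[C:7](C)[CH2:9]1` puts a methyl group on C7 and an acetoxymethyl group on C6, and these are the only substituents beyond hydrogen at the reacting carbons. As drawn, from left to right, this step is a 1,5-electrocyclisation of a C-vinyl nitrile ylide.

The reactant `[CH2:9]=[C:6]([CH-:1][N+:4]#[C:7]C)COC(C)=O` is an open chain bearing two formal charges. N4 carries the positive charge and shares a triple bond with C7. C1 carries the negative charge and one hydrogen. C9 is the terminal methylene carbon of the vinyl group, doubly bonded to C6.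

The product `CC(=O)OC[C:6]1=[CH:1][N:4]=[C:7](C)[CH2:9]1` is a neutral molecule with a five-membered ring made up of C6, C1, N4, C7 and C9. It holds two double bonds, one between carbon atoms and one between carbon and nitrogen, and C9 is now a saturated ring methylene.

One new bond appears on the product side: C7-C9 forms and closes the ring. No bond breaks as drawn. The remaining changes are changes of drawn order. C6-C9 drops to a single bond, C1-C6 rises to a double bond, and the triple bond C7-N4 becomes a double bond. Both formal charges are absent from the product as drawn.

Both reaction energies are taken between the reactant and the product, each at its lowest located minimum, the reactant side's energy being taken off the product side's; the geometries, the harmonic frequencies and the energies all come from one level, B3LYP-D3(BJ)/def2-SVP in the gas phase; the class is one in which one molecule becomes another; 298.15 K, every species an ideal gas at 1 atm. The correction of this step is +1.3 kcal/mol: its reaction energy is -39.4 kcal/mol in electronic energy and -38.1 kcal/mol in free energy. The entropy term alone comes to +0.2 kcal/mol: as many molecules leave as entered, and what changes is mostly vibration; beside the entropy term stands +1.1 kcal/mol of zero-point energy and thermal enthalpy. Over 14,077 computed steps of every class in which one molecule becomes another (up to 26 non-hydrogen atoms), around a median of 0.0 kcal/mol, four in five of the corrections lie from -1.7 kcal/mol to +2.8 kcal/mol; a step of an unknown class can go by its electronic reaction energy alone, give or take 2.8 kcal/mol. Counting this class alone, 99 steps give a median correction of +3.4 kcal/mol, four in five between +2.6 kcal/mol and +4.0 kcal/mol; this step lies under that range. The reaction energy in free energy of a further step of this class is estimated by its electronic reaction energy plus 3.4 kcal/mol, the margin being 0.8 kcal/mol (how far that range reaches from its median); the margins told here describe the correction's spread, not the reaction energy's accuracy. Here the rule by the count of molecules leaves -39.4 kcal/mol as it stands, and the calculation gives -38.1 kcal/mol: a gap of 1.3 kcal/mol, inside that rule's margin of 2.8 kcal/mol. With the class known, -39.4 kcal/mol plus 3.4 kcal/mol comes to -36.0 kcal/mol, which leaves 2.1 kcal/mol to the computed -38.1 kcal/mol, outside the class's margin of 0.8 kcal/mol; on this step the rule by the count of molecules is the closer of the two. B3LYP-D3(BJ)/def2-SVP puts this step's electronic reaction energy too high: on the same geometries ωB97M-V/def2-TZVP gives -49.3 kcal/mol.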